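The question: when the sulfine `CCC/C(C)=[S+]/[O-]` adds to the alkyne `CC#CCC`, which two orientations are open, and how do they compare at their transition states?

Begin with the drawn structures, labelled `CCC/[C:7](C)=[S+:3]/[O-:5]` and `CC[C:9]#[C:1]C`. In the sulfine, C7 carries a propyl group and a methyl group and is double-bonded to S3. S3 bears the formal positive charge and is bonded to O5, which bears the formal negative charge. The two reacting ends of this molecule are C7 and O5, with S3 between them. In the alkyne, C1 carries a methyl group, C9 carries an ethyl group, and the triple bond joins C1 to C9.

Two orientations are open. On path 2, C7-C9 forms and O5-C1 forms, and the product is `CCC[C@:7]1(C)[S:3][O:5][C:1](C)=[C:9]1CC`. There the carbon with the ethyl group is bonded to C7, and the carbon with the methyl group is bonded to O5. On path 1, C7-C1 forms and O5-C9 forms, and the product is `CCC[C@@:7]1(C)[S:3][O:5][C:9](CC)=[C:1]1C`. There the two alkyl groups have swapped places. Each path makes one new carbon-carbon bond and one new carbon-oxygen bond, and each closes a ring of five atoms: C7, S3, O5 and the two alkyne carbons. In both products C7-S3 has dropped to a single bond, and the triple bond of the alkyne has become a double bond.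

The forecaster reasoned that methyl and ethyl would differ too slightly as alkyl groups to bias the alkyne electronically. It reasoned that the decision would rest on the size of the groups around the two ends of the dipole. The forecaster judged that C7 would be the encumbered end and that O5 would be the small one. Path 2 would place the ethyl group in close contact with the propyl and methyl groups on C7. Path 1 would send the ethyl group toward the small oxygen end, and there its size should cost little. The forecaster expected that path 1 would have the lower barrier.

Barriers are counted from the separated molecules; unless something else is named they are given in electronic energy, in the gas phase, at ωB97M-V/def2-TZVP//B3LYP-D3(BJ)/def2-SVP. The barriers: the blind forecast that path 1 would have the lower barrier does not hold: the barrier in electronic energy above the separated molecules at ωB97M-V/def2-TZVP//B3LYP-D3(BJ)/def2-SVP in the gas phase on path 2, 25.9 kcal/mol, and that on path 1, 26.4 kcal/mol, are about the same.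

Both paths run through a transition state whose reacting atoms form a ring of five atoms. Take path 2 next. The calculation finds lengths of 2.24 Å for C7-C9 and 2.17 Å for O5-C1 at the transition state of path 2. How far these bonds have come is a matter of bond order, and the bond orders are of Wiberg's kind, in the IAO basis, at B3LYP-D3(BJ)/def2-SVP. C7-C9 has made 35% of its change in bond order at the transition state of path 2, and O5-C1 has made 27% of its change in bond order.

The matching structure on path 1 has lengths of 2.26 Å for C7-C1 and 2.15 Å for O5-C9 at the transition state of path 1. C7-C1 has made 34% of its change in bond order, and O5-C9 has made 28% of its change in bond order. On where the saddle points sit along the reaction, the transition state is early in both paths.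

Set side by side, the barrier in electronic energy above the separated molecules at ωB97M-V/def2-TZVP//B3LYP-D3(BJ)/def2-SVP in the gas phase of path 1 and that of path 2 lie 0.5 kcal/mol apart, which counts as about the same. Path 2 and path 1 lie too close to name a winner. For the two products, the reaction energy in electronic energy between the separate, relaxed molecules of the two sides at ωB97M-V/def2-TZVP//B3LYP-D3(BJ)/def2-SVP in the gas phase on path 2, -46.5 kcal/mol, and that on path 1, -47.3 kcal/mol, are about the same. One further pair of barriers remains: the barrier in electronic energy above the separated molecules at B3LYP-D3(BJ)/def2-SVP in the gas phase on path 2, 16.4 kcal/mol, and that on path 1, 16.8 kcal/mol, are about the same.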